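`FC(F)(F)[C:2]#[N+:4][O-:1].CC(=O)/[CH:3]=[CH:7]/C(F)(F)F`

Two bonds have to be made, C2-C7 and O1-C3, and no bond is broken outright. That is what the drawn structures allow one to say, and it is worth checking against them. One partner is `FC(F)(F)[C:2]#[N+:4][O-:1]`: a chain in which O1 carries the negative formal charge, N4 the positive one, and C2 bears a trifluoromethyl group. The other partner is `CC(=O)/[CH:3]=[CH:7]/C(F)(F)F`: an alkene whose C3 carries the acetyl group and whose C7 carries a second trifluoromethyl group. The product is `CC(=O)[C@@H:3]1[O:1][N:4]=[C:2](C(F)(F)F)[C@H:7]1C(F)(F)F`, a ring of five atoms in which O1 is joined to C3 and C2 to C7. Within that ring C2-N4 drops to a double bond and C7-C3 drops to a single bond. The reacting atoms at the transition state form a ring of five, with the acetyl carbonyl group s-cis to the C7-C3 double bond.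

The drawing says what changes; it is silent on everything else. How high is the barrier? Where on the path does the transition state lie? How long are the two new bonds at the start of the change, and how long at its end? Does the change come in one stage or in two?

Before any number is admitted, one has to know what it means. For energies, barriers are counted from the complex of the two partners; unless something else is named they are given in electronic energy, in the gas phase, at B3LYP-D3(BJ)/def2-SVP. For the bonds, by bond order is meant the Wiberg bond order in the IAO basis, by charge the IAO charge.

Now the reactant end. What has to be known there is how distant C2 stands from C7 and O1 from C3, and what the energy is. In the calculation, 2% into the stretch of the path in which the bonds change, the electronic energy at B3LYP-D3(BJ)/def2-SVP in the gas phase stands at 6.6 kcal/mol above the complex of the two partners; C2-C7 is 2.54 Å long (bond order 0.07), O1-C3 is 2.66 Å long (0.05).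

The next thing to ask is where the top of the path lies. According to the computed path, the transition state lies at 32% of the stretch of the path in which the bonds change. A position alone is a bare number, and a sceptic wants it judged against the bonds themselves: judged by how far the bond changes have come, the transition state is early.

And the height of that top? The path's own level yields a barrier of 11.3 kcal/mol in electronic energy above the complex of the two partners at B3LYP-D3(BJ)/def2-SVP in the gas phase. One functional is one opinion. What does a second one say? It returns a barrier of 14.2 kcal/mol in electronic energy above the complex of the two partners at ωB97M-V/def2-TZVP//B3LYP-D3(BJ)/def2-SVP in the gas phase.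

Then the question of each new bond's own progress. For the carbon-carbon bond, C2-C7 reaches half of its change at 44% of the stretch of the path in which the bonds change. For the carbon-oxygen bond, O1-C3 reaches half of its change at 58% of that stretch. As to the shape of the whole change, along the path the bonds change in one stage.

What remains is the product end, where one looks at the same two distances in the closed ring and at the energy: 99% into the stretch of the path in which the bonds change, the electronic energy at B3LYP-D3(BJ)/def2-SVP in the gas phase stands at 31.2 kcal/mol below the complex of the two partners; C2-C7 is 1.56 Å long (bond order 0.95), O1-C3 is 1.59 Å long (0.84).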